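`CCC(=O)[N-:2][N+:5](C)=[CH2:7].CS[C:1]#[C:6]C`

On N2 of `CCC(=O)[N-:2][N+:5](C)=[CH2:7]` sits a propanoyl group, its carbonyl carbon joined directly to that nitrogen, and N2 bears the formal negative charge. The neighbouring N5 carries a methyl group and the formal positive charge, and it is doubly bonded to C7, a methylene end with two hydrogens and no other substituent. This molecule is neutral overall: an open chain of three atoms, C7, N5 and N2, whose two ends are the atoms that react. Its partner, `CS[C:1]#[C:6]C`, is an uncharged open-chain molecule built around the triple bond C1-C6. A methylthio group stands on C1, with sulfur as the atom next to the reacting carbon, and a methyl group stands on C6; neither carbon bears hydrogen. The two molecules join end to end: C7-C1 forms between the methylene end and the sulfur-bearing carbon, and N2-C6 forms between the acylated nitrogen and the methyl-bearing carbon. In the same step C7-N5 drops to a single bond and C1-C6 drops to a double bond. The product, `CCC(=O)[N:2]1[N:5](C)[CH2:7][C:1](SC)=[C:6]1C`, contains a new five-membered ring, and neither of its nitrogens carries a formal charge.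

The numbers of 30 reactions of our own computing, each, as drawn, a 1,3-dipolar cycloaddition of an azomethine imine to an alkyne, stand together on a card (a summary in numbers, counted over reactions of one class) of this reaction's class; these reactions all pair an azomethine imine with ethyne or a disubstituted alkyne. Energies are electronic energies at ωB97M-V/def2-TZVP//B3LYP-D3(BJ)/def2-SVP in the gas phase; a barrier counts from the separated molecules. Eight of ten barriers of the card lie between 8.5 kcal/mol and 13.8 kcal/mol; the median is 11.4 kcal/mol. Tried on its own members, each left out in turn, the median of the others misses the calculated barrier by 1.9 kcal/mol on the mean; 53% of these estimates lie within two kcal/mol. Estimated from the other members alone, this reaction's barrier is 11.3 kcal/mol. This reaction's calculated barrier is 11.8 kcal/mol. This barrier lies inside the span in which eight of ten of the card's barriers lie. The estimate stands 0.5 kcal/mol too low, which is smaller than the 1.9 kcal/mol that the card errs by on the mean. At the saddle point, for C7-C1 eight of ten of the card's reactions have 2.11 Å to 2.28 Å, the card estimates 2.17 Å, and the calculation gives 2.21 Å; for N2-C6 eight of ten of the card's reactions have 2.30 Å to 2.55 Å, the card estimates 2.40 Å, and the calculation gives 2.39 Å.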